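`Cc1nc(C[C:5](C(F)(F)F)=[O:8])oc1C.[FeH2:4]<-1<-2(<-[P:1](c3ccccc3)(CC[NH:7]2CC[P]1(c1ccccc1)c1ccccc1)c1ccccc1)<-[C-]#[O+]>>Cc1nc(C[C@@H:5](C(F)(F)F)[O-:8])oc1C.[FeH+:4]<-1<-2(<-[P](c3ccccc3)(c3ccccc3)CC[NH:7]1CC[P:1]2(c1ccccc1)c1ccccc1)<-[C-]#[O+]`

From the five-membered oxazole ring with its methyl groups, a methylene leads to C5, which carries a trifluoromethyl group and the carbonyl oxygen O8. In the partner, N7 carries H7 and is bonded to Fe4, which holds the hydrides H4a and H4b. At the start Fe4 holds carbon monoxide and an amine pincer with two diphenylphosphino arms. The step is the shift of a hydride from a pincer complex of iron to a carbonyl group, as far as the ion pair. The two molecules lie together as one complex at the start. As drawn, C5-H4a forms while Fe4-H4a breaks. OrbMol v2 (a neural network potential) gave both energies and geometries. The complex was taken as a singlet throughout.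

The forecaster was given the drawing, the kind of step, the method and a note on the starting form, but no number. The forecaster began at the metal, reasoning that the hydrides H4a and H4b, opposite each other on Fe4, each weakened the other's bond, which left H4a unusually hydridic, and that the electron-rich pincer arms and the amine donor added to this while the single carbon monoxide withdrew only modestly. On the acceptor side it judged C5 very electrophilic through the trifluoromethyl group, with a slight further pull from the methylene carrying the electron-poor azole ring. It pictured H7 on N7 hydrogen-bonding to O8 as charge built there, giving a well-organised, outer-sphere saddle point, and it took this pairing of strong donor and strong acceptor to mean a small barrier, with the cost of separating charge in the gas phase eased by a tight ion pair rather than free ions. The reaction energy seemed harder to call. It saw a five-coordinate cation with a vacant site opposite H4b, helped by the strong donor power of that hydride, and an alkoxide at O8 stabilised by the trifluoromethyl group and held by attraction and a strong hydrogen bond to H7. It judged that trading a metal-hydride bond for a carbon-hydrogen bond and gaining this attraction made the step mildly downhill. It reasoned that a low barrier and an exothermic step pointed to an early saddle point, with H4a still far from C5 and its bond to Fe4 only slightly stretched.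

How far has H4a moved? C5-H4a is 1.70 Å at the transition state, and at the saddle point Fe4-H4a is 1.68 Å. On C5-H4a in the transition state the forecaster named 1.75 Å, which is 0.05 Å too long, and the forecast of 1.61 Å for Fe4-H4a at the transition state was 0.07 Å too short. What holds O8 meanwhile? O8···H7 is 1.90 Å at the saddle point, and N7-H7 comes to 1.03 Å in the transition state. O8-C5 is 1.23 Å at the transition state. Fe4-H4b is 1.52 Å in the transition structure, and Fe4-P1 is 2.19 Å at the saddle point. Fe4-N7 stands at 2.07 Å in the transition structure. No bond lengths are given for the start and the end, as too few were checked.

OrbMol v2 aims to copy ωB97M-V/def2-TZVPD; a small network trained at this level on similar steps corrected its electronic energies. Zero-point energy is not part of the electronic energies, while a hydrogen moves in this step. Numbers mean gas-phase electronic energy, measured from the starting minimum. The step demands a climb of 4.7 kcal/mol to the saddle point. One arrangement and conformer of the partners was followed, and a lower one may exist. For the barrier the guess was 7.0 kcal/mol, 2.3 kcal/mol too high. Counted from the start, the final form is 5.0 kcal/mol lower, leaving 9.7 kcal/mol for the reverse step. On the end minus the start the forecaster offered -4.0 kcal/mol, which is 1.0 kcal/mol too high. The drawing omits it, but at the end H4a is still held by Fe4 as well. H7 stays on N7, and at the end it holds O8 in an ion pair, and its own move was not followed. Only this one step of the cycle was calculated.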